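The bonds that have to break in `COC(=O)[C:5]1=[CH:4][C@H:1]2[C:8](=O)[O:9][C@@H:6]1[C:7](c1ccco1)=[CH:11]2>>COC(=O)[c:5]1[cH:4][cH:1][cH:11][c:7](-c2ccco2)[cH:6]1.O=[C:8]=[O:9]` are C1-C8 and C6-O9. The step drawn here, read from left to right, is a retro-Diels-Alder loss of carbon dioxide from the bicyclic adduct of a 2-pyrone and an alkyne. No new bond joins two atoms that stand apart on the left side. That side is one molecule, `COC(=O)[C:5]1=[CH:4][C@@H:1]2[CH:11]=[C:7](c3ccco3)[C@H:6]1[O:9][C:8]2=O`: a six-membered carbon ring of C1, C4, C5, C6, C7 and C11, spanned between C1 and C6 by a bridge of two atoms, C8 and O9. C8 is a carbonyl carbon bonded to C1 and O9, and O9 is bonded to C6, giving the bridge the link of a cyclic ester. C1 and C6 each carry one hydrogen. The ring neighbours of C1 are C4 and C11, each a carbon with one hydrogen. The ring neighbours of C6 are C5 and C7. C5 carries a methyl ester group through its carbonyl carbon, and C7 carries a furan ring, attached at the furan carbon next to the furan oxygen. The right side is two molecules. One is `COC(=O)[c:5]1[cH:4][cH:1][cH:11][c:7](-c2ccco2)[cH:6]1`, a benzene ring built from the six ring carbons, with C6 standing between the ester-bearing C5 and the furan-bearing C7. The other is carbon dioxide, `O=[C:8]=[O:9]`, made of C8, its carbonyl oxygen and O9. O9-C8 rises to a double bond. C1-C4, C1-C11, C5-C6 and C6-C7, drawn single on the left, gain double-bond character. C4-C5 and C11-C7, drawn double on the left, become bonds of the benzene ring.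

Each reaction energy is taken between the separate, relaxed molecules of the two sides; the energies are electronic, in the gas phase; one set of geometries, optimised at B3LYP-D3(BJ)/def2-SVP, serves both levels. For this step the calculation gives a reaction energy of -45.8 kcal/mol at B3LYP-D3(BJ)/def2-SVP and of -42.4 kcal/mol at ωB97M-V/def2-TZVP; the shift is +3.4 kcal/mol. Among the 367 steps counted for this class, the median shift is +3.6 kcal/mol, with eight of ten between +3.0 kcal/mol and +4.4 kcal/mol; this step, one of those counted, lies inside that span. For a further step of this class, the class's rule gives its reaction energy at ωB97M-V/def2-TZVP as the one at B3LYP-D3(BJ)/def2-SVP plus 3.6 kcal/mol, usually to within 0.8 kcal/mol (how far the span above reaches from its median); what the margin covers is the shift's spread among the counted steps, not the error of either level. On this step: -45.8 kcal/mol plus 3.6 kcal/mol gives -42.2 kcal/mol, against -42.4 kcal/mol at ωB97M-V/def2-TZVP; the difference, 0.2 kcal/mol, is inside the margin.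

How often such an estimate holds was counted on some computed cases of the class; for further cases it may hold less often.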